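From `CC(C)O[C:3]1=[CH:8][C@@H:4]([B:6]2OCCO2)[CH:7]=[CH:2]1>>CC(C)O[C:3]1=[CH:2][C@H:7]([B:6]2OCCO2)[CH:4]=[CH:8]1`, the bond to be made is B6-C7 and the bond to be broken is B6-C4.

As drawn, from left to right, this step is a [1,5]-sigmatropic shift of a boryl group around a cyclopentadiene ring. The two sides of this step are mirror images of one molecule, which a drawing without stereo marks does not show: the step is degenerate.

What is the reactant? The reactant `CC(C)O[C:3]1=[CH:8][C@@H:4]([B:6]2OCCO2)[CH:7]=[CH:2]1` has a ring of five carbons, running C3, C8, C4, C7, C2 and back to C3, with double bonds at C3-C8 and C7-C2.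

What stands at the reacting atoms? C4 is the one saturated ring carbon, and it bears a hydrogen and B6. C7, its ring neighbour, bears a hydrogen. B6 belongs to a five-membered ring of its own, closed through two oxygens and a two-carbon bridge. C3 bears an isopropoxy group through its oxygen.

What is new in the product? In `CC(C)O[C:3]1=[CH:2][C@H:7]([B:6]2OCCO2)[CH:4]=[CH:8]1`, C7 is the saturated ring carbon and bears B6 beside its hydrogen, while C4 now bears a hydrogen alone. C4-C8 rises to a double bond and C2-C3 rises to a double bond. C3-C8 drops to a single bond and C7-C2 drops to a single bond.

Barriers from the reactant at its lowest located minimum, in electronic energy, in the gas phase, on geometries optimised at B3LYP-D3(BJ)/def2-SVP. Between M06-2X/def2-TZVP and ωB97M-V/def2-TZVP this step's barrier moves by +1.2 kcal/mol: from 15.0 kcal/mol to 16.2 kcal/mol. Computed alike, 92 steps of its class show a median move of +0.9 kcal/mol; the middle eight tenths reach from +0.1 kcal/mol to +1.4 kcal/mol: this step lies inside that span. Take the barrier at M06-2X/def2-TZVP of a next step computed alike and add the median of its class; the barrier at ωB97M-V/def2-TZVP should lie within 0.8 kcal/mol of that: of the steps counted, eight of ten or more bear that out. This step's own barriers, 15.0 kcal/mol at M06-2X/def2-TZVP and 16.2 kcal/mol at ωB97M-V/def2-TZVP, differ by 1.2 kcal/mol; after the median is added the sum, 15.9 kcal/mol, stands 0.3 kcal/mol away, within the allowance. This step does not belong to the 92 steps counted.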